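`CC(C)C[CH:7]=[CH2:8].FC(F)(F)[C:1](=[O:10])[O:5][OH:2]>>CC(C)C[C@H:7]1[CH2:8][O:2]1.FC(F)(F)[C:1]([OH:10])=[O:5]`

`N#Cc1ccc([CH:7]=[CH2:8])cc1.FC(F)(F)[C:1](=[O:10])[O:5][OH:2]>>N#Cc1ccc([C@H:7]2[CH2:8][O:2]2)cc1.FC(F)(F)[C:1]([OH:10])=[O:5]`

The pair shown is made of two reactions of a single class: from left to right as drawn, an epoxidation of an alkene by a peracid (the Prilezhaev reaction) each time.

Swap the isobutyl group for a 4-cyanophenyl ring and the isobutyl member becomes the 4-cyanophenyl member; that is the one change between the two drawings. On the left-hand side of each reaction stand two molecules: an alkene with a double bond between C7 and C8, C8 being a plain methylene end, and the peracid. In the peracid, C1 carries a trifluoromethyl group, a double bond to O10 and a single bond to O5, and the chain runs on from O5 through O2 to H2. On the right-hand side stand two different molecules. The alkene has become an epoxide, a three-membered ring. That ring is made of C7, C8 and O2. The peracid has become trifluoroacetic acid.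

For both reactions, the C8-O2, C7-O2 and H2-O10 bonds are new on the right. The O2-H2 and O2-O5 bonds are lost. C7-C8 drops to a single bond, C1-O10 drops to a single bond, and O5-C1 rises to a double bond.

The changed group sits directly on C7, an atom whose bonds change, on both sides of each reaction: on an alkene carbon at the left, on a ring carbon of the epoxide at the right. In the 4-cyanophenyl member, the cyano group stands further off, on the ring carbon opposite the one bonded to C7.

Lower means more negative or less positive, and a lower member is named only where the two differ by more than 1.0 kcal/mol; one definition serves both members: right-hand side less left-hand side, taken between the separate, relaxed molecules of the two sides; at neither level is a structure relaxed again: reactants and products stand as optimised at B3LYP-D3(BJ)/def2-SVP; what is compared throughout is the electronic reaction energy in the gas phase.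

At B3LYP-D3(BJ)/def2-SVP the isobutyl member shows a reaction energy of -51.8 kcal/mol, the 4-cyanophenyl member one of -49.4 kcal/mol; the difference comes to 2.4 kcal/mol, and the lower value belongs to the isobutyl member.

At ωB97M-V/def2-TZVP, -53.2 kcal/mol is computed as the reaction energy of the isobutyl member, -52.0 kcal/mol as that of the 4-cyanophenyl member; the two differ by 1.2 kcal/mol, with the isobutyl member the lower.

Run the 4-cyanophenyl member's reaction forwards and the isobutyl member's backwards, on paper: the energy of that exchange is the 4-cyanophenyl member's reaction energy less the isobutyl member's.

The isobutyl member's reaction energy shifts by -1.4 kcal/mol between B3LYP-D3(BJ)/def2-SVP and ωB97M-V/def2-TZVP; the 4-cyanophenyl member's shifts by -2.6 kcal/mol; that takes the difference from +2.4 kcal/mol to +1.2 kcal/mol: a change of 1.2 kcal/mol.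

The count for this class covers 570 pairs built from 412 reactions: a pair's difference changes by a median of 0.2 kcal/mol, against 1.8 kcal/mol for a reaction energy alone, both as sizes; in eight pairs out of ten the change is 0.5 kcal/mol or less; 314 pairs can be ranked at B3LYP-D3(BJ)/def2-SVP, and at ωB97M-V/def2-TZVP the ranking is unchanged in 289, reversed in none and lost, as too close, in 25; this pair was itself counted.

For a pair of the class that was not counted, the difference at ωB97M-V/def2-TZVP can be put equal to the one at B3LYP-D3(BJ)/def2-SVP, a rule that is off by 0.5 kcal/mol or less eight times out of ten; the ranking is kept in 289 of 314 ranked pairs; the 0.2 kcal/mol of a difference compares with 1.8 kcal/mol for a reaction energy on its own: at least double; the 0.5 kcal/mol reflects how the differences scatter, not how accurate either level is.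

This pair: a change of 1.2 kcal/mol in the difference, outside the 0.5 kcal/mol that covers eight pairs in ten; the ranking is the same both times: the isobutyl member lies lower at B3LYP-D3(BJ)/def2-SVP and at ωB97M-V/def2-TZVP.

How often such an estimate holds was counted on some computed cases of the class; for further cases it may hold less often.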